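What can be read off the drawing alone? The reactant `[OH:3][CH2:1][C@H]1C[C@H]1O` is a three-membered carbon ring with two substituents on neighbouring ring carbons: a hydroxyl group on one, a hydroxymethyl group on the other. The reacting atoms all belong to the hydroxymethyl group. C1 is its carbon, bonded to the ring, to H1 and to O3; O3 in turn bears H3. The labelled form is `O[C@@H]1C[C@@H]1[CH2:1][OH:3]`. The products are `[H][H]` and the aldehyde `[O:3]=[CH:1][C@H]1C[C@H]1O`. So C1-H1 breaks, O3-H3 breaks, H3-H1 forms, and O3-C1 rises to a double bond. At the transition state the reacting atoms make a ring of four atoms. The ring hydroxyl group takes no part in the bond changes as drawn.

What would one say without a calculation? The forecaster reasoned that two hydrogens on adjacent atoms would have to meet through a four-centre arrangement with no helper molecule, so the barrier should be high. It thought that the cyclopropane ring and the second hydroxyl group would shift that value only slightly. The forecaster pictured H1 as hydridic and H3 as protic, and it expected H1 to move toward H3 so that H3-H1 would change ahead of O3-H3. The forecaster argued that a high barrier and products above the reactant in energy should place the transition state late. It expected a single pass over one transition state, with no resting place on the way.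

Before any of this can be tested, two conventions have to be known. On the energies: barriers are counted from the minimum at the reactant end of the path; unless something else is named they are given in electronic energy, in the gas phase, at B3LYP-D3(BJ)/def2-SVP. On the bookkeeping of bonds: the charges are IAO charges and the bond orders are of Wiberg's kind, in the IAO basis.

Where do the four atoms stand near the reactant end of the path? The things to look at are the distance between the two hydrogens and the state of the two bonds that hold them: at 22% of the stretch of the path in which the bonds change the electronic energy at B3LYP-D3(BJ)/def2-SVP in the gas phase is 76.5 kcal/mol above the minimum at the reactant end of the path, with H3-H1 at 1.23 Å (bond order 0.06), C1-H1 at 1.34 Å (0.71), O3-H3 at 1.19 Å (0.52).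

How high is the top? The path's own summit shows a barrier in electronic energy above the minimum at the reactant end of the path at B3LYP-D3(BJ)/def2-SVP in the gas phase that comes to 93.2 kcal/mol. A single-point energy on the same geometry gives a barrier in electronic energy above the minimum at the reactant end of the path at ωB97M-V/def2-TZVP//B3LYP-D3(BJ)/def2-SVP in the gas phase that comes to 94.8 kcal/mol. For the height, the blind forecast of 82.0 kcal/mol for the barrier in electronic energy above the minimum at the reactant end of the path at B3LYP-D3(BJ)/def2-SVP in the gas phase was 11.2 kcal/mol too low.

Where on the path is that summit? The computed answer is that the transition state lies at 43% of the stretch of the path in which the bonds change. As to its character, the blind forecast that the transition state would be late does not hold: judged by how far the bond changes have come, the transition state is central.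

Which of the bonds have come how far there? Two comparisons can be made: C1-H1 is further along than H3-H1 at the transition state, and at the transition state, H3-H1 is less advanced than O3-H3. The sequence along the whole path is another question: the blind forecast that H3-H1 would change before O3-H3 along the path has the numbers leaning against it: they put O3-H3 ahead, though not by enough on every measure for a firm call.

What remains beyond the summit? Here the hydrogen pair and its remaining ties to C1 and O3 are what to inspect: at 75% of the stretch of the path in which the bonds change the electronic energy at B3LYP-D3(BJ)/def2-SVP in the gas phase is 69.5 kcal/mol above the minimum at the reactant end of the path, with H3-H1 at 0.78 Å (bond order 0.72), C1-H1 at 1.72 Å (0.08), O3-H3 at 1.76 Å (0.00).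

Does anything interrupt the path between its two ends? The blind forecast that the path would run in one stage holds: the path runs in one stage.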